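`C[C:3]1=[C:7](c2cccc([N+](=O)[O-])c2)[CH2:9][O:1][S@@:6](=O)[CH2:4]1`

Start with the bonds that have to be made and broken: what becomes of C4-S6, C9-O1, C4-C3, C7-C9, O1-S6 and C3-C7? You can read all six off the reaction as drawn: `C[C:3]1=[C:7](c2cccc([N+](=O)[O-])c2)[CH2:9][O:1][S@@:6](=O)[CH2:4]1>>C[C:3]([C:7](c1cccc([N+](=O)[O-])c1)=[CH2:9])=[CH2:4].O=[S:6]=[O:1]`. As drawn, from left to right, this step is a retro-hetero-Diels-Alder loss of sulfur dioxide from a sultine to a diene.

What are you looking at on the left? The reactant is a single six-membered ring, built from C3, C7, C9, O1, S6 and C4, and the one carbon-carbon double bond of that ring is C3-C7. C3 carries a methyl group. C7 carries a phenyl ring with a nitro group at a meta position. C9 and C4 are both methylene carbons: C9 is tied to O1, and C4 is tied to S6. S6 also bears a second oxygen outside the ring, and it is drawn with a defined configuration.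

Which bonds break? Two of them: C4-S6 and C9-O1, both single ring bonds as drawn. Which bonds form? As drawn, none; the other four changes are changes of order. C4-C3 rises to a double bond. C7-C9 rises to a double bond. O1-S6 rises to a double bond. C3-C7 drops to a single bond.

And what do you have on the right? Two molecules, and the ring is gone. S6 leaves with its two oxygens as sulfur dioxide. C4 and C9 are now the methylene ends of an open diene, with the methyl group still on C3 and the aryl ring still on C7.

Geometries from B3LYP-D3(BJ)/def2-SVP; on them electronic energies in the gas phase, barriers from the reactant at its lowest located minimum. The path computed for this step runs through the exo saddle point, though the endo one is lower in energy. -4.1 kcal/mol: by so much this step's barrier moves from B3LYP-D3(BJ)/def2-SVP, 21.1 kcal/mol, to B3LYP-D3(BJ)/def2-TZVP, 17.0 kcal/mol. For that change the class's median is -4.7 kcal/mol over 96 steps computed alike; eight of ten lie between -5.3 kcal/mol and -3.3 kcal/mol; this step lies inside that span. A next step of this class computed alike: its barrier at B3LYP-D3(BJ)/def2-SVP plus the class's median, give or take 1.4 kcal/mol, is what to expect at B3LYP-D3(BJ)/def2-TZVP: it held in eight of ten or more of these steps. For this step the sum is 16.4 kcal/mol and the barrier at B3LYP-D3(BJ)/def2-TZVP 17.0 kcal/mol: 0.6 kcal/mol apart, within the allowance; with nothing added the two barriers lie 4.1 kcal/mol apart; this step is one of the 96 steps counted.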